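Look at the step as drawn, class: `C/[N:4]=[CH:3]/[CH-:7][N+:8]#[C:5]c1cccc([N+](=O)[O-])c1>>C[n:4]1[cH:3][cH:7][n:8][c:5]1-c1cccc([N+](=O)[O-])c1`. A methyl group sits on N4, and N4 is double-bonded to C3. C3 carries one hydrogen and is joined to C7, which carries one hydrogen and the formal negative charge. Next comes N8 with the formal positive charge, triple-bonded to C5, and C5 bears the nitrophenyl group. As drawn, from left to right, this step is a ring closure of a C-imidoyl nitrile ylide to an imidazole. So what has to happen? Only one bond forms as drawn, C5-N4, and none breaks. The product, `C[n:4]1[cH:3][cH:7][n:8][c:5]1-c1cccc([N+](=O)[O-])c1`, holds a five-membered ring. And what becomes of C7-C3, C5-N8 and C3-N4 on the way there? Throughout, charges are IAO charges and bond orders are Wiberg bond orders in the IAO basis, at B3LYP-D3(BJ)/def2-SVP.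

Now go to the saddle point, which has a single imaginary frequency of 99i cm-1. How long is the new bond there? The optimised structure has C5-N4 measuring 2.68 Å at the transition state, and the product end of the path has C5-N4 measuring 1.38 Å at the product end of the path. How far has that bond come? C5-N4 stands at 6% of its change in bond order at the transition state. Its order reads C5-N4 with a bond order of 0.14. And its neighbours? The calculation shows C7-C3 with a bond order of 1.19, C5-N8 with a bond order of 2.18 and C3-N4 with a bond order of 1.74. Where on the path are you, then? This is an early transition state.

What about the two ends of the new bond? The calculation has a charge of 0.03 e on C5 at the reactant end of the path and a charge of 0.18 e on C5 at the transition state. For the other end, you read a charge of -0.30 e on N4 at the reactant end of the path and a charge of -0.33 e on N4 at the transition state.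

How high is the climb? For the energies, the setting, unless another is named: electronic energy, ωB97M-V/def2-TZVP//B3LYP-D3(BJ)/def2-SVP, the gas phase, with a barrier measured from the minimum at the reactant end of the path. The calculation gives a 2.9 kcal/mol barrier at ωB97M-V/def2-TZVP//B3LYP-D3(BJ)/def2-SVP in the gas phase, in electronic energy, above the minimum at the reactant end of the path. And where does the step end? Computed, it ends with a reaction energy of -67.3 kcal/mol at ωB97M-V/def2-TZVP//B3LYP-D3(BJ)/def2-SVP in the gas phase, in electronic energy, between the minima at the two ends of the path.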